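In the reaction `[CH3:8][OH:7].COC[C:6](c1ccco1)=[O:2]>>[CH2:8]=[O:7].COC[C@H:6](c1ccco1)[OH:2]`, the carbonyl carbon C6 of the ketone carries a methoxymethyl group and a furan ring, joined through the ring carbon next to the ring oxygen, while the alcohol is methanol, whose carbon C8 carries three hydrogens, H8 among them, and whose oxygen O7 carries H7.

As drawn, from left to right, this step is an uncatalysed transfer of two hydrogens from an alcohol to a carbonyl group.

The hydrogen H8 passes from carbon to carbon: H8-C8 breaks and H8-C6 forms. The hydrogen H7 passes from oxygen to oxygen: O7-H7 breaks and H7-O2 forms. On the methanol side, C8-O7 rises to a double bond, which gives formaldehyde, with two hydrogens on C8. On the ketone side, C6-O2 drops to a single bond, which gives an alcohol with the former H7 on O2. In that product C6 carries four different groups: the former H8, the hydroxyl group, the furan ring and the methoxymethyl group. The product is drawn as a single enantiomer, with a defined configuration at C6.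

Every barrier here is an electronic energy at B3LYP-D3(BJ)/def2-SVP; each barrier stands above the separated molecules; nothing was optimised in a solvent model: the gas-phase geometries are kept, and the energy in such a model is computed on them as they are. From the gas phase to a conductor-like polarizable continuum model of acetonitrile this step's barrier goes from 24.6 kcal/mol to 28.0 kcal/mol: the change of medium shifts the barrier by +3.4 kcal/mol. Taking the 249 counted steps of the class together, the median shift of the barrier is +2.4 kcal/mol; eight of ten lie between +1.7 kcal/mol and +3.0 kcal/mol; this step, itself counted, lies above that span. If a further step of this class is in question, the barrier in the conductor-like model of acetonitrile is estimated as the one in the gas phase plus 2.4 kcal/mol; the margin on that is 0.7 kcal/mol (so far does the span reach from its median); the margin tells how well the one medium's barrier can stand in for the other's, nothing on the continuum model's accuracy. With this step's own numbers the rule reads 24.6 kcal/mol plus 2.4 kcal/mol, or 27.0 kcal/mol; in the conductor-like model of acetonitrile the calculation finds 28.0 kcal/mol; the gap, 1.0 kcal/mol, lies outside the margin; without the 2.4 kcal/mol of the rule the gap is 3.4 kcal/mol. This step's gas-phase barrier is better taken from ωB97M-V/def2-TZVP, which on the same geometries gives 32.9 kcal/mol.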